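Student: If a paper quotes a barrier for this cycloaddition, how far does that number depend on the level that stands behind it?

Tutor: Let us look at the molecules before any number. The whole step is `Cl[C:4]1=[CH:6][CH:9]=[CH:1]C1.N#C[CH:8]=[CH2:3]>>N#C[C@H:8]1[C@@H:1]2C[C@@:4](Cl)([CH:6]=[CH:9]2)[CH2:3]1`. The diene `Cl[C:4]1=[CH:6][CH:9]=[CH:1]C1` is a five-membered carbocycle, and its four conjugated carbons run C4, C6, C9, C1. A chlorine sits directly on C4, while C1 at the other end carries only a hydrogen; a ring methylene joins C4 and C1. The alkene `N#C[CH:8]=[CH2:3]` has the cyano group on C8, and C3 is a plain methylene end.

Now compare with the product `N#C[C@H:8]1[C@@H:1]2C[C@@:4](Cl)([CH:6]=[CH:9]2)[CH2:3]1`. Two bonds form: C4-C3 is a new bond, and C1-C8 is a new bond as well. So the chlorine-bearing carbon joins the methylene end, and the unsubstituted diene terminus joins the carbon with the cyano group. Within the diene, C4-C6 drops to a single bond and C9-C1 drops to a single bond, while C6-C9 rises to a double bond. In the alkene, C3-C8 drops to a single bond. At the saddle point the reacting atoms form a ring of six atoms, and the approach is endo.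

With the bond changes settled, the open questions are about energy. How high is the climb to that saddle point? What does the step give back once both bonds are closed? And what does each of the other levels say when it is applied as a single point to the same optimised structures?

A convention comes before the numbers: the level is B3LYP-D3(BJ)/def2-SVP in the gas phase and the energies are given in electronic energy, unless something else is named; a barrier is counted from the separated molecules. On its own geometries the calculation finds a barrier of 9.3 kcal/mol in electronic energy above the separated molecules at B3LYP-D3(BJ)/def2-SVP in the gas phase. For the whole step it returns a -29.0 kcal/mol reaction energy in electronic energy between the separate, relaxed molecules of the two sides at B3LYP-D3(BJ)/def2-SVP in the gas phase.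

Take the single points one name after another. The closest relative by name yields a barrier of 18.2 kcal/mol in electronic energy above the separated molecules at B3LYP/6-31G(d)//B3LYP-D3(BJ)/def2-SVP in the gas phase. As a difference, set against B3LYP-D3(BJ)/def2-SVP, B3LYP/6-31G(d)//B3LYP-D3(BJ)/def2-SVP raises the barrier, counted from the separated molecules, by 8.9 kcal/mol, both in electronic energy in the gas phase. Its value for the whole step is a -21.8 kcal/mol reaction energy in electronic energy between the separate, relaxed molecules of the two sides at B3LYP/6-31G(d)//B3LYP-D3(BJ)/def2-SVP in the gas phase.

Keeping that basis set, the next single point has a barrier of 10.9 kcal/mol in electronic energy above the separated molecules at M06-2X/6-31G(d)//B3LYP-D3(BJ)/def2-SVP in the gas phase. Here set against B3LYP-D3(BJ)/def2-SVP, M06-2X/6-31G(d)//B3LYP-D3(BJ)/def2-SVP raises the barrier, counted from the separated molecules, by 1.6 kcal/mol, both in electronic energy in the gas phase. With it comes a -35.5 kcal/mol reaction energy in electronic energy between the separate, relaxed molecules of the two sides at M06-2X/6-31G(d)//B3LYP-D3(BJ)/def2-SVP in the gas phase.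

One level remains, and for it the computed result is a barrier of 13.3 kcal/mol in electronic energy above the separated molecules at ωB97X-D/def2-SVP//B3LYP-D3(BJ)/def2-SVP in the gas phase. Alongside stands a -35.6 kcal/mol reaction energy in electronic energy between the separate, relaxed molecules of the two sides at ωB97X-D/def2-SVP//B3LYP-D3(BJ)/def2-SVP in the gas phase. For the comparison you asked about, set against B3LYP-D3(BJ)/def2-SVP, ωB97X-D/def2-SVP//B3LYP-D3(BJ)/def2-SVP raises the barrier, counted from the separated molecules, by 4.0 kcal/mol, both in electronic energy in the gas phase.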